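`CO/[CH:3]=[CH:8]/[CH:2]=[CH2:9].C=C[CH:6]=[O:1]`

The group that varies sits directly on C3, one end of the four-carbon chain C3, C8, C2, C9; the other end, C9, is an unsubstituted methylene carbon. In `[CH2:9]=[CH:2]/[CH:8]=[CH:3]/OC` that group is methoxy, in `[CH2:9]=[CH:2]/[CH:8]=[CH:3]/C(C)=O` acetyl, in `[CH2:9]=[CH:2]/[CH:8]=[CH:3]/C` methyl and in `[CH2:9]=[CH:2]/[CH:8]=[CH:3]/OC(C)=O` acetoxy. The partner in all four is `C=C[CH:6]=[O:1]`, whose aldehyde carbon C6 and oxygen O1 are the reacting atoms, with a vinyl group on C6. C3-C6 forms and C9-O1 closes the ring. C8-C2 rises to a double bond. C3-C8 drops to a single bond, C2-C9 drops to a single bond and C6-O1 drops to a single bond. The reacting atoms form a ring of six atoms at the transition state. As drawn, the groups fall into two pairs by the atom bonded to C3: oxygen in the methoxy and acetoxy members, carbon in the methyl and acetyl members. The acetyl and acetoxy groups each hold a carbonyl, in the acetyl group on the atom bonded to C3, in the acetoxy group separated from C3 by the oxygen.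

From these structures one would expect the electron-poor carbonyl carbon to react best with an electron-rich chain, so the barrier should fall as the group on C3 donates more strongly. The methoxy group should be the strongest donor and should give the lowest barrier. The forecaster reasoned that the ester carbonyl would blunt the donation of the acetoxy oxygen, and that this member should come next. The methyl group would be only a weak donor and should come third. The forecaster judged that the acetyl group would withdraw electron density and would pit two electron-poor partners against each other, with the highest barrier of the four as the result.

Unless something else is named, an energy here is an electronic energy at ωB97M-V/def2-TZVP on geometries from B3LYP-D3(BJ)/def2-SVP in the gas phase, and a barrier is counted from the separated molecules. The members are compared by their exo transition states, and the endo ones are left out. The blind forecast that the barriers would rise in the order the methoxy member, the acetoxy member, the methyl member and the acetyl member does not hold: in rising order of the barrier in electronic energy above the separated molecules at ωB97M-V/def2-TZVP//B3LYP-D3(BJ)/def2-SVP in the gas phase: the acetyl member, 26.3 kcal/mol; the acetoxy member, 27.4 kcal/mol; the methyl member, 28.6 kcal/mol; the methoxy member, 32.1 kcal/mol. Between them the four members show a range of 5.8 kcal/mol between the lowest and the highest value of the barrier in electronic energy above the separated molecules at ωB97M-V/def2-TZVP//B3LYP-D3(BJ)/def2-SVP in the gas phase in the series. With the functional of the geometries the same comparison shows a range of 5.4 kcal/mol between the lowest and the highest value of the barrier in electronic energy above the separated molecules at B3LYP-D3(BJ)/def2-SVP in the gas phase in the series.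

The products come next, set against the reactants: in rising order of the reaction energy in electronic energy between the separate, relaxed molecules of the two sides at ωB97M-V/def2-TZVP//B3LYP-D3(BJ)/def2-SVP in the gas phase: the acetoxy member, -23.8 kcal/mol; the methyl member, -22.5 kcal/mol; the acetyl member, -20.8 kcal/mol; the methoxy member, -18.0 kcal/mol. Does the reaction energy go along with the barrier here?

Among the four members, in four of the six pairs that differ in both, the lower barrier in electronic energy above the separated molecules at ωB97M-V/def2-TZVP//B3LYP-D3(BJ)/def2-SVP in the gas phase goes with the lower reaction energy between the separate, relaxed molecules of the two sides, in the other two with the higher: the two do not go one way together.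

The lengths of the forming bonds are the next thing to read. The oxygen-linked groups give C3-C6 at 2.20 Å at the transition state of the methoxy member and C3-C6 at 2.16 Å at the transition state of the acetoxy member. The carbon-linked groups give C3-C6 at 2.18 Å at the transition state of the methyl member and C3-C6 at 2.29 Å at the transition state of the acetyl member. For the bond to the carbonyl oxygen, in rising order of the length of C9-O1 at the transition state: the acetyl member, 1.82 Å, and the methoxy member, 1.83 Å, about the same; the acetoxy member, 1.89 Å, and the methyl member, 1.89 Å, about the same. And the C9-O1 distance at the transition state, does it go along with the barrier?

Among the four members, in two of the four pairs that differ in both, the lower barrier in electronic energy above the separated molecules at ωB97M-V/def2-TZVP//B3LYP-D3(BJ)/def2-SVP in the gas phase goes with the shorter C9-O1 distance at the transition state, in the other two with the longer: the two do not go one way together; in two further pairs the barrier differs though that distance does not.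

For the progress of the two new bonds, the bond orders are of Wiberg's kind, in the IAO basis, at B3LYP-D3(BJ)/def2-SVP. On average the two forming bonds stand at 45% of their change in bond order at the transition state of the methoxy member; on average the two forming bonds stand at 42% of their change in bond order at the transition state of the acetyl member. On average the two forming bonds stand at 43% of their change in bond order at the transition state of the methyl member; on average the two forming bonds stand at 43% of their change in bond order at the transition state of the acetoxy member. The transition state is central in all four members. How evenly the two new bonds change is the remaining measure: in rising order of the synchronicity at the transition state: the acetyl member, 0.77; the methoxy member, 0.86; the acetoxy member, 0.92, and the methyl member, 0.94, about the same.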